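`C[C:4]1([N:5]=[C:8]=O)CC=[CH:9]1`

C8-C9 has to be made and C4-C9 has to be broken in `C[C:4]1([N:5]=[C:8]=O)CC=[CH:9]1>>C[C:4]1=[N:5][C:8](=O)[CH:9]=CC1`. What is called its class here: steps of two public data sets, computed anew, whose bonds form, break and change in order between the same elements and in the same pattern as this one's. The reactant is a cyclobutene with an isocyanate group on it. Its four-membered ring runs from C4 to a methylene carbon, on to an unlabelled alkene carbon, on to C9 and back to C4, and the ring double bond lies between the unlabelled carbon and C9. C4 is a quaternary carbon: besides its two ring neighbours it carries a methyl group and N5. N5 has two neighbours, C4 and C8, and a double bond joins it to C8. C8 has two neighbours as well, N5 and an oxygen, with a double bond to each. C9 carries one hydrogen and a single bond to C4. Read along the chain C9, C4, N5, C8: these are the reacting atoms, and C8-C9 joins the two ends of the chain. In the calculation they form a ring of four atoms at the saddle point. C4-C9 breaks, so the four-membered carbon ring opens at the bond from C4 to its alkene carbon. C4-N5 rises to a double bond and C8-N5 drops to a single bond. Nothing leaves and no hydrogen changes place, so the product is an isomer of the reactant. What is new in it is a six-membered ring holding N5 and C8 beside the four carbons of the old ring: C4 now bears the methyl group and the double bond to N5, C8 is a ring carbonyl carbon, and C9 is bonded to C8 and keeps its hydrogen and its double bond to the unlabelled carbon. Electronic energies in the gas phase, barriers from the minimum at the reactant end of the path; both levels on geometries from B3LYP-D3(BJ)/def2-SVP. From M06-2X/def2-TZVP to ωB97M-V/def2-TZVP this step's barrier goes from 60.8 kcal/mol to 58.8 kcal/mol: by -2.0 kcal/mol. In its class, 135 steps computed alike, the same change comes to +0.7 kcal/mol in the median and to between -1.7 kcal/mol and +2.5 kcal/mol in eight of ten: this step lies under the lower end of that span. The barrier at M06-2X/def2-TZVP with the class's median added came within 2.4 kcal/mol of the barrier at ωB97M-V/def2-TZVP in eight of ten or more of these steps: allow for as much on a next step of the class. On this step itself 60.8 kcal/mol with the median added gives 61.5 kcal/mol, 2.7 kcal/mol from the 58.8 kcal/mol at ωB97M-V/def2-TZVP: outside that allowance; with nothing added the two barriers lie 2.0 kcal/mol apart; this step is itself among the 135 steps counted.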